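A: How high is the barrier when the aryl ring of this compound swings past its pyrazine ring?

B: Let us look at the drawing first. `C(C1CC1)N(c1c([n:5][c:3](-[c:8]2[c:1]([Cl:2])cc(c[cH:4]2)Cl)[c:6](n1)[CH2:9]C)CC)CC1CC1`

A: I see a pyrazine ring with four substituents. Two neighbouring ring carbons carry an ethyl group and a tertiary amino nitrogen with its pair of cyclopropylmethyl arms. C6 carries another ethyl group, and C3 carries a phenyl ring with chlorine atoms, Cl2 on C1 and a second one further round the ring.

B: The moving part is the single bond C3-C8, which joins those aromatic rings. The step is the passage of two linked aromatic rings through one plane.

A: Where do your numbers come from?

B: The energies and structures were taken from OrbMol v2, which is a neural network potential.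

A: Which atoms sit on either side of that bond?

B: Next to the axis, N5 is bare, C6 bears a methylene carbon, C4 bears a hydrogen and C1 bears a chlorine.

A: That leaves a choice of partners. Which edges meet as the rings pass?

B: At the transition state C6 faces C4 and N5 faces C1. Only this passage was computed, not the one that brings C6 past C1.

A: How far does the bond turn along this path?

B: At the transition state the twist about C3-C8 comes to 3°; it is about 75° before the turn and about 70° after the turn. The dihedral angle C6-C3-C8-C1 measures -178° at the saddle point.

A: Which atoms come nearest to each other on those edges?

B: On the edge where C6 faces C4, the closest contact at the saddle point is H9···H4 at 1.77 Å. On the edge where N5 faces C1, the closest contact at the saddle point is N5···Cl2 at 2.82 Å.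

A: Does the frame around the axis change shape on the way through?

B: The angle C3-C8-C1 moves from 122° through 125° in the transition structure to 122°. C3-C8 comes to 1.50 Å at the saddle, against 1.49 Å before the turn and 1.49 Å after the turn.

A: What level of theory stands behind these energies?

B: The potential was trained to match ωB97M-V in def2-TZVPD.

A: Then back to my first question. Where do you set the zero?

B: The scale is gas-phase electronic energy, from the starting minimum. From there the molecule makes a climb of 12.5 kcal/mol to the saddle point. The barrier is that of one initial conformer.

A: And how does the end of the path compare with its start?

B: The end minus the start comes to 0.2 kcal/mol, and the two count as level.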